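How high is the barrier for `[H]/N=[C:4](/C[N:6]=[O:7])[NH:9]N>>[H]/N=[C:4]1/C[N:6]([NH:9]N)[O:7]1`, and what does its saddle point look like?

The forecaster pictured a single motion in these structures: O7 would attack C4, and N9 would let go of C4 and migrate onto N6. To follow that thought, read carefully what is drawn. C4 carries the imine nitrogen, the methylene carbon and N9. The methylene carbon carries N6, which is double-bonded to O7, and N9 carries the terminal nitrogen of the hydrazinyl group. On the right of the arrow, C4, the methylene carbon, N6 and O7 make a four-membered ring, and N9 is bonded to N6. So two bonds form, N9-N6 and C4-O7, while N9-C4 breaks and N6-O7 drops to a single bond.

Now go back to the reasoning. The forecaster reasoned that closing this small ring would add lone-pair repulsion and cost energy. It expected the product to lie well above the reactant, and it concluded that the transition state should be late and product-like. The forecaster argued that C4 would turn electrophilic only once N9 began to depart, so that the attack of O7 and the migration of N9 would have to be tightly coupled. The forecaster thought that this coupling and the new ring would both add to the barrier. The forecaster inferred that a late saddle point would have C4-O7 stretched only modestly beyond its product value, and it expected N9-N6 to be similarly advanced.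

With that reasoning laid out, we can turn to the energies. What follows is electronic energy at ωB97M-V/def2-TZVP on geometries from B3LYP-D3(BJ)/def2-SVP in the gas phase wherever nothing else is named, with each barrier counted from the minimum at the reactant end of the path. Keeping the structures of the saddle point and of the minima on both sides as B3LYP-D3(BJ)/def2-SVP gave them, the barrier in electronic energy above the minimum at the reactant end of the path in the gas phase is 68.6 kcal/mol at B3LYP-D3(BJ)/def2-SVP, 71.2 kcal/mol at M06-2X/def2-TZVP and 68.7 kcal/mol at ωB97M-V/def2-TZVP. The blind forecast of 58.0 kcal/mol for the barrier in electronic energy above the minimum at the reactant end of the path at ωB97M-V/def2-TZVP//B3LYP-D3(BJ)/def2-SVP in the gas phase was 10.7 kcal/mol too low. Across the whole step, the calculation gives a reaction energy in electronic energy between the minima at the two ends of the path at ωB97M-V/def2-TZVP//B3LYP-D3(BJ)/def2-SVP in the gas phase that comes to 9.2 kcal/mol.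

Next comes the geometry, one bond at a time. The calculation places N9 and N6 at an N9-N6 distance of 1.54 Å at the transition state, set against an N9-N6 distance of 1.32 Å at the product end of the path. The blind forecast of 1.75 Å for N9-N6 at the transition state was 0.21 Å too long. For the carbon-oxygen bond, the optimised structure has a C4-O7 distance of 2.09 Å, next to a C4-O7 distance of 1.35 Å at the product end of the path. The blind forecast of 1.85 Å for C4-O7 at the transition state was 0.24 Å too short. The bond that breaks deserves a look as well, and here the structure shows an N9-C4 distance of 1.91 Å, beside an N9-C4 distance of 1.39 Å at the reactant end of the path.

Lengths tell only part of the story, so let us look at the bonding too. The bond orders are of Wiberg's kind, in the IAO basis and the charges are IAO charges, at B3LYP-D3(BJ)/def2-SVP. The two new bonds stand at a bond order of 0.85 for N9-N6 at the transition state and a bond order of 0.32 for C4-O7. The bond that breaks has a bond order of 0.45 for N9-C4, and the nitrogen-oxygen bond has a bond order of 1.08 for N6-O7.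

The charges are worth reading in pairs, one atom at a time. Oxygen O7 goes from -0.24 e on O7 at the reactant end of the path to -0.54 e on O7 at the transition state. Nitrogen N9 goes from -0.28 e on N9 at the reactant end of the path to -0.09 e on N9 at the transition state.

Now we can ask how far along the step is at its saddle point. N9-N6 has made 67% of its change in bond order, and C4-O7 has made 28% of its change in bond order. The two new bonds are thus less evenly advanced than the forecaster expected. N9-C4 has made 60% of its change in bond order. At the transition state, C4-O7 is less advanced than N9-N6, and N9-C4 is further along than C4-O7 at the transition state. The three forming and breaking bonds have made 52% of their change in bond order on average at the transition state, with a synchronicity of 0.77 at the transition state. The blind forecast that the transition state would be late does not hold: the saddle point is central.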